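`[CH:6]#[N+:5][S-:1].CCS(=O)(=O)[C:2]#[N:8]>>CCS(=O)(=O)[c:2]1[s:1][n:5][cH:6][n:8]1`

`FC(F)[C:6]#[N+:5][S-:1].CCS(=O)(=O)[C:2]#[N:8]>>CCS(=O)(=O)[c:2]1[s:1][n:5][c:6](C(F)F)[n:8]1`

The pair shown is made of two reactions of a single class: from left to right as drawn, a 1,3-dipolar cycloaddition of a nitrile sulfide to a cyano group each time.

The single change lies on C6: the hydrogen member carries a hydrogen atom there, the difluoromethyl member a difluoromethyl group. On the left-hand side of each reaction stand two separate molecules: the nitrile sulfide, with the chain C6, N5, S1, and a cyano molecule, whose cyano group consists of C2 and N8 and whose C2 is bonded to the sulfur of an ethylsulfonyl group. On the right-hand side stands one molecule, with a five-membered ring that bears the ethylsulfonyl group on a ring carbon. In both members the right-hand side has two bonds that the left-hand side lacks: C6-N8 and S1-C2. The ring runs through S1, N5, C6, N8 and C2. No bond between these atoms is gone; C6-N5 and N8-C2, triple bonds on the left-hand side, are ring bonds on the right-hand side. The changed group sits directly on an atom whose bonds change, on both sides: on the left-hand side on C6, the end carbon of the nitrile sulfide; on the right-hand side on C6, the ring carbon between N5 and N8.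

Neither the kind of energy nor the medium changes: each number is an electronic reaction energy in the gas phase; structures are not part of the comparison: reactants and products are those optimised at B3LYP-D3(BJ)/def2-SVP for both levels; right-hand side less left-hand side, taken between the separate, relaxed molecules of the two sides: that is either member's reaction energy; reaction energies are ranked with their signs, the more negative being the lower, and not ranked at 1.0 kcal/mol or less apart.

At B3LYP-D3(BJ)/def2-SVP the hydrogen member shows a reaction energy of -64.2 kcal/mol, the difluoromethyl member one of -66.5 kcal/mol: a difference of 2.3 kcal/mol, and the difluoromethyl member lies lower.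

Taken at ωB97M-V/def2-TZVP, the reaction energy is -67.9 kcal/mol in the hydrogen member's case and -72.0 kcal/mol in the difluoromethyl member's; the difluoromethyl member's reaction energy is the lower of the two, by 4.1 kcal/mol.

The difluoromethyl member's reaction energy less the hydrogen member's equals the energy of an exchange on paper, in which the difluoromethyl member's reaction runs forwards and the hydrogen member's backwards.

As the level changes, the hydrogen member's reaction energy shifts by -3.7 kcal/mol, the difluoromethyl member's by -5.5 kcal/mol: the difference goes from -2.3 kcal/mol to -4.1 kcal/mol, a change of 1.8 kcal/mol.

The count for this class covers 40 pairs built from 30 reactions: one reaction energy shifts by 4.3 kcal/mol and a pair's difference by 0.4 kcal/mol (median sizes); in eight pairs out of ten the difference changes by 2.1 kcal/mol at most; of 32 pairs with a lower member at B3LYP-D3(BJ)/def2-SVP, that member is still the lower at ωB97M-V/def2-TZVP in 31, the other one in none, and the call is too close in 1; this pair was itself counted.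

For a pair of the class that was not counted, the difference at B3LYP-D3(BJ)/def2-SVP is kept as the estimate at ωB97M-V/def2-TZVP, with 2.1 kcal/mol either way covering eight cases out of ten; the lower member stays the lower in 31 of 32 pairs that can be ranked; one reaction energy alone shifts by 4.3 kcal/mol in the median, at least double the 0.4 kcal/mol of a difference; the accuracy of either level is not what these counts test.

For this pair the rule is off by 1.8 kcal/mol, a miss within the 2.1 kcal/mol that covers eight pairs in ten; the difluoromethyl member stays the lower member, at B3LYP-D3(BJ)/def2-SVP and at ωB97M-V/def2-TZVP.

How often such an estimate holds was counted on some computed cases of the class; for further cases it may hold less often.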